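`C[C@H:8]1[CH:5]=[CH:3][CH2:7][N:4]=[N:1]1>>C/[CH:8]=[CH:5]\[CH:3]=[CH2:7].[N:4]#[N:1]`

`CC(=O)c1ccc([C@H:8]2[CH:5]=[CH:3][CH2:7][N:4]=[N:1]2)cc1>>CC(=O)c1ccc(/[CH:8]=[CH:5]\[CH:3]=[CH2:7])cc1.[N:4]#[N:1]`

As drawn, from left to right, either reaction is a retro-Diels-Alder loss of dinitrogen from a 3,6-dihydropyridazine to a diene.

The single change between the two structures is the group on C8. The methyl member carries a methyl group there; the 4-acetylphenyl member carries a benzene ring bonded to C8 through one ring carbon, with an acetyl group para to that carbon. Each reactant contains a six-membered ring of four carbons and two nitrogens, running C8, C5, C3, C7, N4, N1 and back to C8. A double bond joins N4 and N1, and another joins C5 and C3. C8 bears one hydrogen beside its group and is a stereocentre, while C7 is a methylene carbon. In both reactions, C8-N1 and C7-N4 break. The changed group therefore stands directly on C8, an atom that loses a bond, and its acetyl part lies on the far side of the benzene ring from the reacting atoms. N4 and N1 depart as dinitrogen, with N4-N1 becoming a triple bond. The four ring carbons stay joined as an open chain: C8-C5 rises to a double bond, C3-C7 rises to a double bond, and C5-C3 drops to a single bond. The group stays on C8, a terminal carbon of the diene. The methyl member gives a pentadiene, and the 4-acetylphenyl member gives a butadiene bearing the 4-acetylphenyl group; each also gives dinitrogen.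

Every barrier below is an electronic energy in the gas phase; either member's barrier starts from the reactant at its lowest located minimum; at 1.0 kcal/mol or less a gap counts as too close to call; the energies at both levels rest on the geometries optimised at B3LYP-D3(BJ)/def2-SVP. At B3LYP/def2-SVP one finds a barrier of 12.0 kcal/mol for the methyl member and of 8.8 kcal/mol for the 4-acetylphenyl member: the two lie 3.2 kcal/mol apart, and the 4-acetylphenyl member has the lower barrier. For the methyl member the barrier at B3LYP-D3(BJ)/def2-SVP is 11.9 kcal/mol, for the 4-acetylphenyl member it is 8.3 kcal/mol: the 4-acetylphenyl member has the lower barrier, by 3.6 kcal/mol. From B3LYP/def2-SVP to B3LYP-D3(BJ)/def2-SVP the methyl member's barrier moves by -0.1 kcal/mol and the 4-acetylphenyl member's by -0.5 kcal/mol; the gap between the two, counted as the 4-acetylphenyl member's barrier less the methyl member's, changes from -3.2 kcal/mol to -3.6 kcal/mol, by 0.4 kcal/mol. Over 315 counted pairs, made of 253 reactions of this class, by size, the median move is 0.4 kcal/mol for a barrier and 0.3 kcal/mol for a gap, and eight gaps of ten move by 0.8 kcal/mol or less; 159 of the pairs have a gap that is called at B3LYP/def2-SVP: at B3LYP-D3(BJ)/def2-SVP the order is kept in 128 of these, turned round in 1 and too close to call in 30; this pair is one of those counted. With a further pair of the class in view, the gap at B3LYP-D3(BJ)/def2-SVP is estimated as the gap at B3LYP/def2-SVP, plus or minus 0.8 kcal/mol in eight cases of ten; a single barrier moves further, though by less than twice as much: 0.4 kcal/mol in the median against 0.3 kcal/mol; these numbers leave aside how near either level comes to the truth. This pair's gap moves by 0.4 kcal/mol, within the allowance of 0.8 kcal/mol; the order of the two holds, with the 4-acetylphenyl member the lower at B3LYP/def2-SVP as at B3LYP-D3(BJ)/def2-SVP.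

How often such an estimate holds was counted on some computed cases of the class; for further cases it may hold less often.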